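`C1N[C@H:9]1[C:8]#[N:12]>>C1N[C@H:9]1[N+:12]#[C-:8]` is the first reaction, and `CN1[C@H:3]([C:11]#[N:1])[C@@H:13]1[CH3:2]>>CN([CH:3]=[C:11]=[NH:1])[CH:13]=[CH2:2]` is the second. Both start from an aziridine, a three-membered ring of two carbon atoms and one nitrogen atom, and in both a ring carbon carries a cyano group.

The first reaction starts from `C1N[C@H:9]1[C:8]#[N:12]`. The ring nitrogen bears a hydrogen atom, and one ring carbon is a methylene group. The other ring carbon, C9, bears one hydrogen atom and the cyano group. In that group C8 is the carbon atom, bonded to C9, and N12 is the terminal nitrogen atom, joined to C8 by a triple bond. Two bonds change. C8-C9 breaks, and N12-C9 forms. The two-atom unit is attached to C9 through its carbon end in the reactant and through its nitrogen end in the product. The product `C1N[C@H:9]1[N+:12]#[C-:8]` is an isocyanide. N12 is drawn with a formal positive charge and C8 with a formal negative charge, and the triple bond between them stands on both sides of the arrow. In the product C8 ends the chain, with N12 as its one neighbour. C9 is bonded there to the ring nitrogen, the methylene carbon, its hydrogen atom and N12. The ring, the hydrogen atom on its nitrogen, the methylene group and the hydrogen atom on C9 are drawn alike on both sides. Counted off the drawing, the reactant has four bonds to hydrogen atoms: two in the methylene group, one on the ring nitrogen and one on C9. All four stand outside the two bonds that change. C9 is drawn as a stereocentre in reactant and product.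

Each barrier is counted from the minimum at the reactant end of the path; all stand at ωB97M-V/def2-TZVP on geometries from B3LYP-D3(BJ)/def2-SVP in the gas phase. Zero-point and thermal terms come from a frequency calculation at B3LYP-D3(BJ)/def2-SVP, at 298.15 K. The first reaction's barrier in kcal/mol: electronic energy 58.7; with zero-point energy 56.6; enthalpy 56.6; free energy (harmonic, 1 atm) 56.6; free energy (low modes after Grimme, 1 M) 56.6.

The second reaction starts from `CN1[C@H:3]([C:11]#[N:1])[C@@H:13]1[CH3:2]`. Here the ring nitrogen bears a methyl group. C3 bears one hydrogen atom and the cyano group, in which C11 is the carbon atom and N1 the terminal nitrogen atom. C13, the other ring carbon, bears one hydrogen atom and a methyl group whose carbon atom is C2. H2 is one of the three hydrogen atoms on C2. Two bonds break and one forms. C13-C3, the carbon-carbon bond of the ring, breaks, and the ring opens. C2-H2 breaks, and N1-H2 forms: the hydrogen atom leaves the methyl carbon and ends on the nitrogen atom of the cyano group. Three further bonds are drawn with a new order. C2-C13 rises to a double bond, and C3-C11 rises to a double bond. C11-N1 is drawn triple in the reactant and double in the product. At the saddle point the reacting atoms form a ring of six atoms: N1, H2, C2, C13, C3 and C11. The product `CN([CH:3]=[C:11]=[NH:1])[CH:13]=[CH2:2]` is an open chain. The nitrogen atom of the opened ring, still carrying its methyl group, links two unsaturated arms. One arm is a vinyl group made of C13 and C2. The other is a ketenimine unit in which C3, C11 and N1 are joined by two cumulated double bonds and N1 bears the former H2. Every atom is drawn uncharged on both sides. Counted off the drawing, the reactant has eight bonds to hydrogen atoms: three in the methyl group on the ring nitrogen, three on C2, one on C3 and one on C13.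

For the second reaction, in kcal/mol: 59.3 in electronic energy, 55.3 with zero-point energy, 54.8 as an enthalpy, 56.0 as a free energy (harmonic, 1 atm), 56.0 as a free energy (low modes after Grimme, 1 M). Moving the standard state from 1 atm to 1 M leaves both free-energy barriers as they are: in each reaction one species goes in and one saddle point comes out. What is left of the last step once the standard state is set aside, 0.0 in the first reaction and 0.0 kcal/mol in the second, is the low modes' treatment after Grimme.

With the cyano group turned round on one ring and a methyl hydrogen carried to the cyano nitrogen on the other, in the second reaction a hydrogen is among the atoms whose bonds form or break, in the first reaction none is; both start from one molecule and end as one. The drawings show further likenesses. Each reactant is an aziridine with a cyano group on a ring carbon, and in each the cyano group takes part in the change. Each reaction breaks a bond at the ring carbon that bears the cyano group. The drawings show differences too. The first reaction keeps its ring, and the second opens it. The first reactant has a hydrogen atom on the ring nitrogen and a methylene group in the ring. The second has a methyl group on the ring nitrogen and another on a ring carbon. The first reaction detaches the cyano carbon from the ring and leaves the triple bond drawn as it was. The second keeps the cyano carbon attached and redraws the triple bond as a double bond. The first product carries two formal charges, and the second product is drawn uncharged. The first reaction changes two bonds, the second six when the changes of order are counted.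

For the nitrile turned into an isocyanide and the ring opened into a chain, the two barriers lie within 1.0 kcal/mol of each other at both ends of the series, in electronic energy and in free energy (low modes after Grimme, 1 M). In the computed pair of a reattached cyano group and a shifted methyl hydrogen, zero-point energy shifts the second reaction's barrier by -4.0 and the first reaction's by -2.1 kcal/mol; 1.9 kcal/mol lies between the two steps, and the lower one is the second reaction's. Above 2,500 cm-1 the first reaction has four modes in the reactant and four at the saddle point, the second eight and seven; in both the first count equals the number of bonds to hydrogen atoms; in the second reaction one bond to hydrogen breaks, C2-H2, and one such mode is missing at the saddle point; in the first reaction none breaks and none is missing. For the ring that keeps its hydrogen atoms in place and the ring that passes one on, the modes above 2,500 cm-1 move the first reaction's barrier by +0.1 and the second's by -4.2 kcal/mol: the second reaction's part is the lower by 4.3 kcal/mol; all other modes together move the first's by -2.2 and the second's by +0.2 kcal/mol. Between an isocyanide formation and a hydrogen shift from methyl carbon to cyano nitrogen, the zero-point step is the lower where a hydrogen is among the atoms whose bonds form or break, as in 79 of 100 pairs of this kind. In the second reaction the bond to hydrogen that is being broken has lost its stiff stretch at the saddle point: that motion has become the way over the barrier; half a quantum of a stretch near 3,000 cm-1, some 4 kcal/mol, is no longer there to be paid. As for the turning of the cyano group on its ring carbon, among the 5,257 reactions from one molecule with no hydrogen among the atoms whose bonds form or break the zero-point step has a median of -1.9 and its first and last tenth at -3.3 and -0.8 kcal/mol: the first reaction's, -2.1 kcal/mol, lies between these two tenths. With a methyl hydrogen handed to the cyano nitrogen while the ring opens, the second reaction's zero-point step, -4.0 kcal/mol, lies between the first and the last tenth of the 624 reactions from one molecule, where a hydrogen goes from carbon to nitrogen: median -3.9, first and last tenth -4.9 and -3.1 kcal/mol.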